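`C[N+:1](C)([CH2:7][CH3:9])[CH-:8]C1CCC1`

Bonds to account for: H9-C8, H9-C9 and C7-N1, all in this step: `C[N+:1](C)([CH2:7][CH3:9])[CH-:8]C1CCC1>>[CH2:9]=[CH2:7].C[N:1](C)[CH2:8]C1CCC1`. The step drawn here, read from left to right, is an alpha',beta elimination of a free ammonium ylide over five centres, the ylide carbon taking the beta hydrogen, giving an alkene and a tertiary amine.

Left side: one molecule, the ylide `[CH3:9][CH2:7][N+:1](C)(C)[CH-:8]C1CCC1`. It has a positive formal charge on N1 and a negative formal charge on C8, and these two atoms are directly bonded, which leaves the molecule neutral overall. Right side: two molecules, ethene `[CH2:9]=[CH2:7]` and the amine `C[N:1](C)[CH2:8]C1CCC1`, each with no formal charge on any atom. H9-C8 is the new bond; H9-C9 and C7-N1 are gone. Worth keeping straight: the ethyl group on N1 has C7 as its methylene end, the one bonded to N1, and C9 as its methyl end, the one holding H9. H9 starts on C9 and ends on C8, a transfer between two carbons. C9 carries three hydrogens in the ylide and two in ethene. C9-C7 rises to a double bond, and this pair of carbons leaves as ethene. N1 has four carbon neighbours in the ylide and three in the amine. C8 carries one hydrogen in the ylide and two in the amine, the former H9 among them. Two methyl groups stand on N1, and a cyclobutyl group stands on C8.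

A single level serves throughout, B3LYP-D3(BJ)/def2-SVP in the gas phase, for geometries and harmonic frequencies too; in this class one molecule becomes two; a reaction energy here is the product side's energy less the reactant side's, taken between the separate, relaxed molecules of the two sides; each species counts as an ideal gas at 1 atm, 298.15 K. This step's reaction energy is -37.2 kcal/mol in electronic energy and -51.4 kcal/mol in free energy: a correction of -14.2 kcal/mol. By itself the entropy term is -12.2 kcal/mol: each of the two products has translation and rotation of its own, where the one reactant had a single share; the remaining -2.0 kcal/mol of the correction comes from zero-point energy and thermal enthalpy. Across all classes, over 8,144 computed steps in which one molecule becomes two (none larger than 24 non-hydrogen atoms), around a median of -15.1 kcal/mol, four in five of the corrections lie from -17.1 kcal/mol to -13.3 kcal/mol; for a similar step of a class not counted here: take 15.1 kcal/mol off its electronic reaction energy; margin 2.0 kcal/mol. The margin is too narrow for some kinds of splitting, though, which take off about 18 kcal/mol. The 34 steps counted for this class have their median correction at -14.8 kcal/mol, and four in five of the corrections lie between -15.4 kcal/mol and -14.6 kcal/mol; this step lies over that range. The class's rule gives a further step's reaction energy in free energy as its electronic reaction energy less 14.8 kcal/mol, give or take 0.6 kcal/mol, that range's farthest reach from its median; a margin here is on the correction alone, not on the reaction energy's own accuracy. Worked on this step, the rule by the count of molecules gives -52.3 kcal/mol; computed: -51.4 kcal/mol; 0.9 kcal/mol apart, inside the count's margin of 2.0 kcal/mol. The class's rule, worked likewise: -37.2 kcal/mol less 14.8 kcal/mol gives -52.0 kcal/mol, 0.6 kcal/mol from the computed -51.4 kcal/mol, inside the class's margin of 0.6 kcal/mol; of the two the class's rule lands nearer; a step beyond the end of the class's range that lies nearer the median can still lie inside the class's margin, which is that range's longer side.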